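Which bonds change in `C[C:7]1=[CH:3]CC[CH:9]=[CH:1]1.[CH2:4]=[O:5]>>C[C:7]1=[CH:1][C@@H:9]2CC[C@H:3]1[O:5][CH2:4]2`, and what does each reacting atom bear in the product?

The step drawn here, read from left to right, is a hetero-Diels-Alder reaction of a diene with a heterodienophile.

C9-C4 and C3-O5 are the two bonds that have to be made, and no bond is broken outright; the remaining changes lie in the bonds between the atoms that already stand joined. The diene is `C[C:7]1=[CH:3]CC[CH:9]=[CH:1]1`, a six-membered carbon ring. Its double bonds are C7-C3 and C9-C1, the single bond C1-C7 joins them, and two methylene groups close the ring between C3 and C9. The reacting ends of the diene are C3 and C9, and each bears one hydrogen. C1 also bears one hydrogen, and C7 bears the methyl group, the one substituent on the diene. That group therefore sits on an inner carbon of the diene, directly bonded to C3, while C1 stands between it and C9.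

The heterodienophile is `[CH2:4]=[O:5]`, formaldehyde, with the double bond C4-O5. C4 bears two hydrogens, and O5 bears nothing else. As drawn, its carbon end C4 attaches to C9 and its oxygen end O5 attaches to C3. C4-O5 drops to a single bond. C7-C3 and C9-C1 each drop to a single bond, and C1-C7 rises to a double bond.

The product `C[C:7]1=[CH:1][C@@H:9]2CC[C@H:3]1[O:5][CH2:4]2` holds a new six-membered ring containing O5 and C4, and this ring shares C3 and C9 with the old carbon ring, so the skeleton is bicyclic with C3 and C9 as bridgeheads. C3 now bears O5, C9 bears C4, and both are drawn as stereocentres.

On geometries from B3LYP-D3(BJ)/def2-SVP throughout: electronic energies in the gas phase, with barriers from the separated molecules. From B3LYP-D3(BJ)/def2-SVP to B3LYP-D3(BJ)/def2-TZVP this step's barrier goes from 15.8 kcal/mol to 19.2 kcal/mol: by +3.4 kcal/mol. Eight of ten of the 638 steps of its class computed alike show a move between +3.0 kcal/mol and +4.9 kcal/mol, with a median of +3.9 kcal/mol: this step lies inside that span. The barrier at B3LYP-D3(BJ)/def2-SVP with the class's median added came within 1.0 kcal/mol of the barrier at B3LYP-D3(BJ)/def2-TZVP in eight of ten or more of these steps: allow for as much on a next step of the class. On this step itself 15.8 kcal/mol with the median added gives 19.7 kcal/mol, 0.5 kcal/mol from the 19.2 kcal/mol at B3LYP-D3(BJ)/def2-TZVP: within that allowance.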